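Which bonds have to be made and broken in `COc1cccc(-[c:8]2[n:6][n:2](C)[c:7](=O)[o:4]2)c1>>COc1cccc([C:8]#[N+:6][N-:2]C)c1.O=[C:7]=[O:4]`? As drawn, from left to right, this step is a loss of carbon dioxide from a 1,3,4-oxadiazol-2(3H)-one to a nitrile imine. Two bonds break, C8-O4 and N2-C7, and no bond forms between atoms that start apart.

What does the reactant hold at these four atoms? A five-membered ring runs through C8, N6, N2, C7 and O4. C8 bears a phenyl ring, and that phenyl ring has a methoxy group meta to C8. N2 bears a methyl group. C7 bears a carbonyl oxygen outside the ring, and it is bonded to both N2 and O4. The reactant carries no formal charge.

What do the two breaks make of that ring? The ring opens at both bonds, which leaves two fragments. One is C7 with O4 and the carbonyl oxygen, and C7-O4 rises to a double bond in it. That fragment is carbon dioxide, `O=C=O`. The other is the open chain of C8, N6 and N2, the nitrile imine `C[N-][N+]#Cc1cccc(OC)c1`.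

How is that chain drawn? C8-N6 rises to a triple bond, from the double bond of the ring in its Kekulé form. N6 has a formal positive charge and N2 a formal negative charge. C8 ends with two neighbours, the phenyl carbon and N6. N2 ends with two neighbours as well, N6 and the methyl carbon.

A barrier is counted from the reactant at its lowest located minimum; all barriers rest on electronic energies from B3LYP-D3(BJ)/def2-SVP; a solvent model enters by single points alone, on the geometries optimised in the gas phase. For this step a barrier of 53.5 kcal/mol in the gas phase stands beside one of 50.4 kcal/mol in a conductor-like polarizable continuum model of acetonitrile; the shift with the change of medium is -3.1 kcal/mol. Among the steps counted for the class, 111 in all, the median of the shifts is -4.0 kcal/mol, and -5.4 kcal/mol to -2.7 kcal/mol is the span of eight in ten; this step, itself counted, lies within that span. Should a further step of the class come up, the estimate of the barrier in the conductor-like model of acetonitrile is the value in the gas phase less 4.0 kcal/mol; the margin on that is 1.4 kcal/mol, the span's greatest distance from the median; the margin tells how well the one medium's barrier can stand in for the other's, nothing on the continuum model's accuracy. Carried out on this step, the rule gives 53.5 kcal/mol less 4.0 kcal/mol, that is 49.5 kcal/mol, beside 50.4 kcal/mol computed in the conductor-like model of acetonitrile; the two lie 0.9 kcal/mol apart, inside the margin; the barrier in the gas phase, left as it is, lies 3.1 kcal/mol from the value computed in the conductor-like model of acetonitrile.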